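The structures as drawn are `CC[C@@H](C)[C@H](C)/[CH:6]=[N:2]/c1ccc(F)cc1.O=[C:1]([C@@H]1CCC[N:8]1[C:10]1=[CH:7]COCC1)[OH:5]>>CC[C@@H](C)[C@H](C)[C@H:6]([NH:2]c1ccc(F)cc1)[C@H:7]1COCC/[C:10]1=[N+:8]1\CCC[C@H]1[C:1](=O)[O-:5]`. In the substrate, C6 carries a branched alkyl chain and is double-bonded to N2, which bears a para-fluorophenyl ring. The pyranone proline enamine holds a six-membered ring with one oxygen atom and a five-membered ring with one nitrogen atom. C7 and C10 are the double-bonded pair of the oxygen ring. C10 is also bonded to N8, the nitrogen of the proline ring, and the carboxyl carbon C1 sits on the ring carbon next to N8, with H5 on O5. In kind, the step is an addition of a proline enamine to an imine. Two bonds form, C6-C7 and N2-H5, and H5-O5 breaks. C6-N2 and C10-C7 drop to single bonds, and N8-C10 rises to a double bond. In the product, N8 bears a positive formal charge and O5 a negative one.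

How close are C6 and C7 in the transition structure, and where does H5 stand between O5 and N2? The optimised structure has 2.18 Å for C6-C7 and 1.03 Å for N2-H5 and 1.89 Å for H5-O5 in the transition state. For comparison, the computation yields an H5-O5 distance of 0.97 Å at the reactant end, with C6-C7 of length 1.59 Å at the path's product end and N2-H5 measuring 1.02 Å at the path's product end.

Here, GFN2-xTB yielded the bond orders, of Wiberg's kind. How far have the bonds changed at the saddle point? The computed structure carries C6-C7 with a bond order of 0.38 at the saddle point, N2-H5 with a bond order of 0.86 and H5-O5 with a bond order of 0.04. On the enamine side it has C10-C7 with a bond order of 1.37 and N8-C10 with a bond order of 1.38. The imine unit contributes C6-N2 with a bond order of 1.36, and the carboxyl group O5-C1 with a bond order of 1.47.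

The energies remain. OrbMol v2 (a neural network potential) provided both energies and geometries. In what comes next, the scale is gas-phase electronic energy, from the isolated molecules, unless noted. How high does the barrier lie? The computation yields a 5.1 kcal/mol barrier. And where does the step finish? It closes with a reaction energy of -10.7 kcal/mol between the separated, relaxed molecules of both sides. The path began from a single starting conformer. The potential imitates ωB97M-V with def2-TZVPD. To match DFT on similar steps, the energy of the saddle point was lowered by three tenths of a kcal/mol.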